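`O=[CH:6][N:9]1CC(O)[CH2:7]1`

Three bonds carry this step: C6-H7 forms, C7-H7 breaks and N9-C6 breaks. The starting material is `O=[CH:6][N:9]1CC(O)[CH2:7]1`, a four-membered nitrogen heterocycle with a hydroxyl group on the carbon opposite the nitrogen and a formyl group on N9. With labels it reads `O=[CH:6][N:9]1CC(O)[CH2:7]1`. C6 is the formyl carbon, C7 is a ring carbon next to N9, and H7 is a hydrogen on C7.

Follow the atoms. H7 leaves C7 and ends up on C6. The formyl carbon lets go of N9 and departs with its oxygen and its two hydrogens as formaldehyde, `C=O`. What stays is the heterocycle `O[C@H]1[CH:7]=[N:9]C1`, in which C7-N9 rises to a double bond. One molecule becomes two.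

At the saddle point the reacting atoms H7, C7, N9 and C6 form a ring of four atoms. The hydrogen is handed across from one neighbour of the nitrogen to the other.

The saddle point and the minima on both sides of it were optimised at B3LYP-D3(BJ)/def2-SVP. The two other levels are single points on those structures. What I want to know as a bench chemist is plain. How high is the barrier for this fragmentation? What does the step cost from end to end? And how far does the answer differ when the energy is evaluated at another level?

A word on conventions comes next: unless something else is named, an energy here is an electronic energy at B3LYP-D3(BJ)/def2-SVP in the gas phase, and a barrier is counted from the minimum at the reactant end of the path.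

For the climb to the saddle point, the barrier in electronic energy above the minimum at the reactant end of the path in the gas phase, always with the saddle point and the minima on both sides as optimised at B3LYP-D3(BJ)/def2-SVP, comes to 93.1 kcal/mol at B3LYP-D3(BJ)/def2-SVP, 91.6 kcal/mol at M06-2X/def2-TZVP and 91.4 kcal/mol at ωB97M-V/def2-TZVP. At the geometry's own level the step from amide to imine and formaldehyde shows a reaction energy in electronic energy between the minima at the two ends of the path at B3LYP-D3(BJ)/def2-SVP in the gas phase that comes to 42.1 kcal/mol.

Now take the two single-point levels in turn. For the barrier, going from B3LYP-D3(BJ)/def2-SVP to M06-2X/def2-TZVP//B3LYP-D3(BJ)/def2-SVP, in electronic energy in the gas phase, lowers the barrier, counted from the minimum at the reactant end of the path, by 1.5 kcal/mol. From end to end the same level yields a reaction energy in electronic energy between the minima at the two ends of the path at M06-2X/def2-TZVP//B3LYP-D3(BJ)/def2-SVP in the gas phase that comes to 40.0 kcal/mol.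

Then the remaining level. Here going from B3LYP-D3(BJ)/def2-SVP to ωB97M-V/def2-TZVP//B3LYP-D3(BJ)/def2-SVP, in electronic energy in the gas phase, lowers the barrier, counted from the minimum at the reactant end of the path, by 1.8 kcal/mol. Between the two end minima the computed result is a reaction energy in electronic energy between the minima at the two ends of the path at ωB97M-V/def2-TZVP//B3LYP-D3(BJ)/def2-SVP in the gas phase that comes to 39.0 kcal/mol.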